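Start with the bonds that have to be made and broken: in `C/[N:8]=[C:7](\c1ccccn1)[O:9][c:6]1ccccc1>>C[N:8]([C:7](c1ccccn1)=[O:9])[c:6]1ccccc1`, C6-N8 has to form and C6-O9 has to break. As drawn, from left to right, this step is a Chapman rearrangement.

What are you looking at on the left? One neutral molecule, an imidate, and you can read it as a chain of four atoms: C6, O9, C7, N8. Take the atoms in that order. C6 is a carbon of a phenyl ring, and its bond to O9 ties that ring to the rest of the molecule. O9 bears C6 and C7, each by a single bond. C7 has three neighbours: O9, N8 and a carbon of a pyridine ring. That ring carbon stands next to the ring nitrogen. N8 is double-bonded to C7 and also bears a methyl group.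

Which atoms have to meet? The two ends of the chain, C6 and N8. What about the two bonds to C7 in the middle of the chain? O9-C7 rises to a double bond, and C7-N8 drops to a single bond. That makes four changed bonds, all among these four atoms. Do you need to watch the rest of the molecule? No bond to the methyl group or to the pyridine ring changes, and each of the two aromatic rings has six ring atoms on both sides of the arrow.

What is new on the right? An amide. N8 now bears three carbons: the methyl carbon, C7 and C6. O9 is a carbonyl oxygen on C7, with C6 gone from it. No atom on either side carries a formal charge.

B3LYP-D3(BJ)/def2-SVP, gas phase, for energies, geometries and harmonic frequencies alike; in this class one molecule passes through the saddle point, and both barriers count from the reactant at its lowest located minimum. Vibrations keep half a quantum each even at absolute zero: the zero-point energy; its change on the way to the saddle point goes into the barrier. 39.1 kcal/mol in electronic energy, 37.5 kcal/mol with zero-point energy: a correction of -1.6 kcal/mol. Over 127 counted reactions of the class: a median of -1.7 kcal/mol, -1.9 kcal/mol to -1.4 kcal/mol for four in five. What to try on a further reaction of the class: take off 1.7 kcal/mol, allow a margin of 0.3 kcal/mol; at least four cases in five stayed inside that. 39.1 kcal/mol less 1.7 kcal/mol leaves 37.4 kcal/mol; computed: 37.5 kcal/mol; the gap, 0.1 kcal/mol, lies inside the margin.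

How often such an estimate holds was counted on some computed cases of the class; for further cases it may hold less often.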